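Let us start at the board with what the drawing gives us. Here is the 2-chlorophenyl member: `C[CH2:8][OH:7].C[C@@H](c1ccccc1Cl)[CH:2]=[O:5]>>C[CH:8]=[O:7].C[C@@H](c1ccccc1Cl)[CH2:2][OH:5]`. And here is the (methoxycarbonyl)methyl member: `C[CH2:8][OH:7].COC(=O)C[C@H](C)[CH:2]=[O:5]>>C[CH:8]=[O:7].COC(=O)C[C@H](C)[CH2:2][OH:5]`. In both, ethanol meets an aldehyde. Its C8 carries H8, its O7 carries H7, and the aldehyde offers C2 and O5. We see H8-C2 and H7-O5 form while H8-C8 and O7-H7 break. C8-O7 rises to a double bond and C2-O5 drops to a single bond, which leaves acetaldehyde on one side and a primary alcohol on the other.

Now the neighbours. C2 is joined to one further carbon, and that carbon carries a methyl group, a hydrogen and the one group we have changed. The changed group sits on no atom that gains or loses a bond. It hangs from the carbon next to C2. In the (methoxycarbonyl)methyl member, a methylene stands between that carbon and the ester group.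

What should the change do? The forecaster reasoned that the barrier would depend on how electrophilic C2 is while H8 bridges C8 and C2. It reasoned that a group pulling electron density away from C2 would lower the barrier. The forecaster expected the 2-chlorophenyl group to pull noticeably, and it thought the ortho chlorine would add to that pull. The forecaster expected a weaker pull from the ester group because the extra methylene should insulate it. It also expected the flat ring to offer ethanol a broader surface for contact than the flexible ester chain. The forecaster concluded that the 2-chlorophenyl member should have the lower barrier, and it guessed a size for the gap.

Unless something else is named, an energy here is an electronic energy at ωB97M-V/def2-TZVP on geometries from B3LYP-D3(BJ)/def2-SVP in the gas phase and a barrier is counted from the separated molecules. The blind forecast that the 2-chlorophenyl member would have the lower barrier holds: the barrier in electronic energy above the separated molecules at ωB97M-V/def2-TZVP//B3LYP-D3(BJ)/def2-SVP in the gas phase for the 2-chlorophenyl member, 27.3 kcal/mol, is lower than that for the (methoxycarbonyl)methyl member, 29.0 kcal/mol. On the size of the difference, the blind forecast of 1.5 kcal/mol for the gap by which the 2-chlorophenyl member would lie below the other, both barriers taken in electronic energy above the separated molecules at ωB97M-V/def2-TZVP//B3LYP-D3(BJ)/def2-SVP in the gas phase, came out 0.2 kcal/mol too small, which counts as a hit. Set side by side in the calculation, the barrier in electronic energy above the separated molecules at ωB97M-V/def2-TZVP//B3LYP-D3(BJ)/def2-SVP in the gas phase of the 2-chlorophenyl member lies 1.7 kcal/mol below that of the (methoxycarbonyl)methyl member.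

We turn to the two saddle points, one bond at a time. The bond orders are of Wiberg's kind, in the IAO basis, at B3LYP-D3(BJ)/def2-SVP. The changed group hangs from the carbon next to C2. The hydrogen to ask about is H8, shared between C8 and C2. At the transition state of the 2-chlorophenyl member, H8-C8 and H8-C2 are about equally far along, and at the transition state of the (methoxycarbonyl)methyl member, H8-C8 and H8-C2 are about equally far along. The other hydrogen, H7, stands between O7 and O5. At the transition state of the 2-chlorophenyl member, H7-O5 and O7-H7 are about equally far along, and at the transition state of the (methoxycarbonyl)methyl member, H7-O5 and O7-H7 are about equally far along. Across the pair, the two members are about the same in the mean share of their change in bond order that the four forming and breaking bonds have made, the share of its change in bond order that H8-C2 has made, the share of its change in bond order that H7-O5 has made, the share of its change in bond order that H8-C8 has made, the share of its change in bond order that O7-H7 has made and the synchronicity, all at the transition state. As for the place on the path, the transition state is central in both members.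

With acetaldehyde and each primary alcohol formed, the reaction energy in electronic energy between the separate, relaxed molecules of the two sides at ωB97M-V/def2-TZVP//B3LYP-D3(BJ)/def2-SVP in the gas phase for the (methoxycarbonyl)methyl member, -2.0 kcal/mol, is lower than that for the 2-chlorophenyl member, -0.2 kcal/mol. For the level that supplied the geometries, the barrier in electronic energy above the separated molecules at B3LYP-D3(BJ)/def2-SVP in the gas phase for the (methoxycarbonyl)methyl member, 19.9 kcal/mol, is higher than that for the 2-chlorophenyl member, 18.5 kcal/mol.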